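Question: for the transfer of two hydrogen atoms from `C[NH:3][CH3:1]` to `C[C:8]#[C:5]C`, state how high the barrier is at each level of theory applied to it.

The bonds change in a ring of six atoms at the saddle point, made up of C1, N3, H3, C5, C8 and H1. The labelled reaction is `C[C:8]#[C:5]C.C[NH:3][CH3:1]>>C[N:3]=[CH2:1].C/[CH:8]=[CH:5]\C`. The amine `C[NH:3][CH3:1]` carries H3 on N3 and H1 on the neighbouring carbon C1. The alkyne `C[C:8]#[C:5]C` offers C5 and C8, the two carbons of its triple bond. Reading round the ring, N3-H3 breaks and H3-C5 forms on one side. On the other side C1-H1 breaks and H1-C8 forms. Two bonds break and two bonds form. Between the two hydrogen donors, C1-N3 rises to a double bond, which leaves the imine `[CH2:1]=[N:3]C`. The alkyne bond C5-C8 drops to a double bond, and the alkene `C/C=C\C` has H3 and H1 on the same side of it.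

The saddle point and the minima on both sides were optimised at B3LYP-D3(BJ)/def2-SVP, and every other level is a single point on those geometries. What is open is this: how high is the barrier at the geometry's own level, what does each of the other levels make of it, and what is the part of the dispersion term?

A convention comes before any energy: unless something else is named, an energy here is an electronic energy at B3LYP-D3(BJ)/def2-SVP in the gas phase, and a barrier is counted from the separated molecules. For the hydrogen transfer, the barrier in electronic energy above the separated molecules in the gas phase, always with the saddle point and the minima on both sides as optimised at B3LYP-D3(BJ)/def2-SVP, comes to 34.9 kcal/mol at B3LYP-D3(BJ)/def2-SVP, 40.4 kcal/mol at B3LYP/def2-SVP and 44.9 kcal/mol at ωB97M-V/def2-TZVP.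

The reaction energies are a separate matter. At the geometry's own level the products lie at a reaction energy of -14.8 kcal/mol in electronic energy between the separate, relaxed molecules of the two sides at B3LYP-D3(BJ)/def2-SVP in the gas phase. With the dispersion term left out, the calculation finds a reaction energy of -13.7 kcal/mol in electronic energy between the separate, relaxed molecules of the two sides at B3LYP/def2-SVP//B3LYP-D3(BJ)/def2-SVP in the gas phase. The remaining level yields a reaction energy of -13.1 kcal/mol in electronic energy between the separate, relaxed molecules of the two sides at ωB97M-V/def2-TZVP//B3LYP-D3(BJ)/def2-SVP in the gas phase.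

Now the shifts of the barrier. As for the dispersion term, at B3LYP-D3(BJ)/def2-SVP, in electronic energy, the D3(BJ) dispersion term lowers the barrier, counted from the separated molecules, by 5.5 kcal/mol. As for the other level, in electronic energy in the gas phase, the change from B3LYP-D3(BJ)/def2-SVP to ωB97M-V/def2-TZVP//B3LYP-D3(BJ)/def2-SVP raises the barrier, counted from the separated molecules, by 10.0 kcal/mol.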